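Exam question: for the step `c1(-c2[nH]cnc2-c2ccncc2)[c:4]c(OC[CH:2]=[CH2:1])c(Cl)cc1>>c1nc(-c2ccncc2)c(-c2[c:4]3[C@@H:2](COc3c(Cl)cc2)[CH2:1])[nH]1`, which bonds change, what does the transition state look like, and how large is the barrier?

Answer: C2-C4 has to form, and no bond has to break as drawn. C1-C2 turns into a single bond. The change drawn is an attack of an aryl radical on an allyl group that makes a five-membered ring.

In the reactant, C4 is the radical carbon of the benzene ring and carries neither hydrogen nor substituent. One neighbour of C4 bears the oxygen of the allyl ether, and the other neighbour bears the imidazole ring, which in turn carries a pyridine ring. Chlorine sits on the ring carbon next to the one bearing oxygen. C2 is the inner alkene carbon, joined to the methylene group on oxygen, and C1 is the terminal methylene group. In the product, C1 lies outside the new ring and is the radical carbon.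

The alkene of the reactant has C1-C2 at 1.33 Å at the reactant end. What do the two bonds look like at the saddle point? The computed saddle point shows C2-C4 at 2.32 Å at the saddle point and C1-C2 at 1.34 Å at the saddle point. And in the product? The closed ring has a C2-C4 separation of 1.52 Å at the end of the path and C1-C2 at 1.48 Å at the end of the path.

How high is the barrier, and where does the product lie in energy? For the energies, the zero is the starting minimum, in gas-phase electronic energy. Behind coordinates and energies stands a neural network potential named OrbMol v2. The calculation yields a barrier of 2.9 kcal/mol. For the whole step there is a reaction energy that comes to -34.1 kcal/mol from the first minimum to the last. The path began from a single initial conformer. The potential approximates ωB97M-V/def2-TZVPD.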